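The forecaster thought first of how the two drawn molecules would join. The step as drawn is `C1CC1[N+:6](=[CH2:5])[O-:7].c1ccc(C[C:2]#[CH:4])nc1>>c1ccc(C[C:2]2=[CH:4][CH2:5][N:6](C3CC3)[O:7]2)nc1`. The step drawn here, read from left to right, is a 1,3-dipolar cycloaddition of a nitrone to an alkyne. Partner A is `[CH2:5]=[N+:6]([O-:7])C1CC1`, which bears C5, N6 and O7, and partner B is `[CH:4]#[C:2]Cc1ccccn1`, which bears C2 and C4.

What can be read off the drawing? C5 is the methylene end of the nitrone and is double-bonded to N6. N6 carries O7 and a cyclopropyl group. C4 is the terminal carbon of the triple bond, and C2 is the internal one, which carries the pyridylmethyl group. Two bonds form, C5-C4 and O7-C2. C5-N6 drops to a single bond. The product holds a ring of five atoms: C2, C4, C5, N6 and O7. The double bond of that ring joins C2 and C4.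

How high should the barrier be? The forecaster reasoned that the pyridylmethyl group on C2 would neither strongly activate nor strongly deactivate the alkyne. The barrier should then be that of an unactivated addition of a nitrone to an alkyne. The alkyne should lose some of its triple-bond character, and the nitrone should lose its allylic delocalization. The forecaster judged that the linear alkyne would be approached with only a small distortion. The forecaster thought the cyclopropyl group on N6 would be remote from the forming bonds. The forecaster concluded with one figure for the barrier, counted from the complex of the two partners.

What should the two new bonds look like at the transition state? The forecaster pictured C5 as the softer end of the nitrone and mistook it for the more nucleophilic end, which in a nitrone is the oxygen, and it pictured C4 as the unsubstituted end of the alkyne. The forecaster expected C5-C4 to be noticeably shorter than O7-C2 at that point. Both distances were expected to stay long, and the forecaster guessed a value for each.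

Where on the path should the transition state stand? The forecaster reasoned that bond formation would be partial there and that the step would release energy. It concluded that the transition state would be central.

Now to the calculation, and to the shape of the path. The path has a single stage. Its saddle point has a single imaginary frequency of 426i cm-1. How do the two forming bonds share that motion? Of the stretching of the two forming bonds in the imaginary mode, C5-C4 makes up 69%.

Next, the distances in the optimised saddle point. On the carbon side the structure has C5-C4 measuring 2.11 Å at the transition state. The forecast of 2.20 Å for C5-C4 came out 0.09 Å too long, which counts as a hit. On the oxygen side it has O7-C2 measuring 2.25 Å. The forecast of 2.40 Å for O7-C2 came out 0.15 Å too long, which counts as a hit. In the product ring the calculation has C5-C4 measuring 1.51 Å at the product end of the path and O7-C2 measuring 1.37 Å.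

Bond orders are Wiberg bond orders in the IAO basis and charges are IAO charges, at B3LYP-D3(BJ)/def2-SVP. How far have the bonds come at the saddle point? The new bonds show a bond order of 0.39 for C5-C4 at the transition state and a bond order of 0.26 for O7-C2. The bonds within the partners show a bond order of 1.37 for C5-N6, a bond order of 2.49 for C4-C2 and a bond order of 1.22 for N6-O7. C5-C4 has made 38% of its change in bond order, and O7-C2 has made 25% of its change in bond order. The pair has a synchronicity of 0.80 at the transition state. On average the two forming bonds stand at 32% of their change in bond order at the transition state. The blind forecast that the transition state would be central does not hold: the transition state is early.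

What does reaching that shape cost? Energies are given in electronic energy at ωB97M-V/def2-TZVP//B3LYP-D3(BJ)/def2-SVP in the gas phase and a barrier is counted from the complex of the two partners, unless something else is named. The electronic distortion energy of partner A at B3LYP-D3(BJ)/def2-SVP in the gas phase, 12.6 kcal/mol, is larger than that of partner B, 11.3 kcal/mol. Set against that distortion stands an electronic interaction energy of -16.3 kcal/mol between the two distorted partners at the transition state at B3LYP-D3(BJ)/def2-SVP in the gas phase.

What orbital gaps do the two partners present to each other? The gap from the HOMO of partner A to the LUMO of partner B at B3LYP-D3(BJ)/def2-SVP, 5.2 eV, is smaller than the gap from the HOMO of partner B to the LUMO of partner A at B3LYP-D3(BJ)/def2-SVP, 6.2 eV.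

The step as a whole comes with a -42.9 kcal/mol reaction energy in electronic energy between the minima at the two ends of the path at ωB97M-V/def2-TZVP//B3LYP-D3(BJ)/def2-SVP in the gas phase.

Last comes the height of the climb. Keeping the structures of the saddle point and of the minima on both sides as B3LYP-D3(BJ)/def2-SVP gave them, the barrier in electronic energy above the complex of the two partners in the gas phase is 15.5 kcal/mol at B3LYP-D3(BJ)/def2-SVP, 18.1 kcal/mol at B3LYP-D3(BJ)/def2-TZVP, 20.0 kcal/mol at M06-2X/6-311+G(d,p), 20.6 kcal/mol at M06-2X/def2-TZVP and 19.2 kcal/mol at ωB97M-V/def2-TZVP. The blind forecast of 17.0 kcal/mol for the barrier in electronic energy above the complex of the two partners at ωB97M-V/def2-TZVP//B3LYP-D3(BJ)/def2-SVP in the gas phase came out 2.2 kcal/mol too low.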